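Start with the bonds: there is one to make and two to break, and you can read all three off the labels in `C[C@H:4](Br)[C:5](=[O:3])[CH:1]=[N+:2]=[N-:7]>>C[C@H:4](Br)[CH:1]=[C:5]=[O:3].[N:2]#[N:7]`. As drawn, from left to right, this step is a Wolff rearrangement.

What is the reactant? It is an alpha-diazo ketone, `C[C@H:4](Br)[C:5](=[O:3])[CH:1]=[N+:2]=[N-:7]`, a neutral molecule whose diazo unit carries a formal plus charge on N2 and a formal minus charge on N7. What sits on C1? You find one hydrogen, the carbonyl carbon C5, and N2, which is doubly bonded to C1 and also doubly bonded to N7. C5 carries O3 as its carbonyl oxygen and links C1 to C4. And C4? It bears a methyl group, a bromine atom and one hydrogen, and it is a stereocentre.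

Now take the changes in turn. Which bond has to go to release the nitrogen? C1-N2 breaks, and N2 leaves with N7 as dinitrogen, `[N:2]#[N:7]`, in which N2-N7 rises to a triple bond. Which bonds relocate the carbon substituent? C4-C5 breaks and C4-C1 forms. C4 keeps its methyl group, its bromine atom and its hydrogen, and the drawing gives the stereocentre the same sense, with C1 in the place that C5 held. What is new in the organic product, `C[C@H:4](Br)[CH:1]=[C:5]=[O:3]`? It is a ketene: C5-C1 rises to a double bond, C5 stands between C1 and O3 with a double bond to each, and C1 now bears C4 and its hydrogen.

Geometries from B3LYP-D3(BJ)/def2-SVP; on them electronic energies in the gas phase, barriers from the reactant at its lowest located minimum. At B3LYP-D3(BJ)/def2-SVP this step's barrier is 45.4 kcal/mol, at ωB97M-V/def2-TZVP 35.2 kcal/mol: a move by -10.2 kcal/mol. Over 101 steps of the class, computed alike, that change has a median of -10.2 kcal/mol; its middle eight tenths run from -11.1 kcal/mol to -8.2 kcal/mol: this step lies inside that span. The barrier at B3LYP-D3(BJ)/def2-SVP with the class's median added came within 2.0 kcal/mol of the barrier at ωB97M-V/def2-TZVP in eight of ten or more of these steps: allow for as much on a next step of the class. For this step the sum is 35.2 kcal/mol and the barrier at ωB97M-V/def2-TZVP 35.2 kcal/mol: 0.0 kcal/mol apart, within the allowance; taken as it is, the barrier at B3LYP-D3(BJ)/def2-SVP misses that at ωB97M-V/def2-TZVP by 10.2 kcal/mol; this step is itself among the 101 steps counted.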